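Take this step, `CCO[C:5](/[CH:8]=[CH:6]/CCC[CH:1]=[CH2:9])=[CH2:2]>>CCO[C:5]1=[CH:8][C@@H:6]2CCC[C@@H:1]2[CH2:9][CH2:2]1`: the bonds to be made are C6-C1 and C2-C9. No bond breaks outright as drawn. C8-C5 rises to a double bond, and C6-C8, C5-C2 and C1-C9 each drop to a single bond. Look at what carries the change: C2, C5, C8 and C6 form the diene, C1 and C9 the other alkene, and a chain of three methylene groups links C6 to C1. The product has a six-membered ring fused to a five-membered ring, with the ethoxy group on a carbon of the ring double bond. The step drawn here, read from left to right, is an intramolecular Diels-Alder reaction.

So how high is the barrier? And when one saddle point can be quoted as several numbers, what does each number name? For this discussion, the setting, unless another is named: electronic energy, ωB97M-V/def2-TZVP//B3LYP-D3(BJ)/def2-SVP, the gas phase, with a barrier measured from the reactant at its lowest located minimum. With that fixed, the calculation gives a barrier that comes to 32.7 kcal/mol in electronic energy above the reactant at its lowest located minimum at ωB97M-V/def2-TZVP//B3LYP-D3(BJ)/def2-SVP in the gas phase.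

Now walk through the kinds of energy. What do you have once zero-point energy comes in? You have a barrier that comes to 33.3 kcal/mol in electronic energy with zero-point energy above the reactant at its lowest located minimum at ωB97M-V/def2-TZVP//B3LYP-D3(BJ)/def2-SVP in the gas phase. Pass to enthalpy and you meet a barrier that comes to 32.0 kcal/mol in enthalpy above the reactant at its lowest located minimum at ωB97M-V/def2-TZVP//B3LYP-D3(BJ)/def2-SVP in the gas phase.

The free energy of activation is the difference in free energy between the transition state and the reactant, the quantity that enters the rate constant of a step. Here the harmonic treatment gives you a barrier that comes to 36.3 kcal/mol in free energy (harmonic, 1 atm) above the reactant at its lowest located minimum at ωB97M-V/def2-TZVP//B3LYP-D3(BJ)/def2-SVP in the gas phase. Treat the low modes after Grimme and you have a barrier that comes to 35.3 kcal/mol in free energy (low modes after Grimme, 1 atm) above the reactant at its lowest located minimum at ωB97M-V/def2-TZVP//B3LYP-D3(BJ)/def2-SVP in the gas phase. Now change the standard state, with the harmonic modes again, and you reach a barrier that comes to 36.3 kcal/mol in free energy (harmonic, 1 M) above the reactant at its lowest located minimum at ωB97M-V/def2-TZVP//B3LYP-D3(BJ)/def2-SVP in the gas phase. Keep that standard state, return to the low modes after Grimme, and you find a barrier that comes to 35.3 kcal/mol in free energy (low modes after Grimme, 1 M) above the reactant at its lowest located minimum at ωB97M-V/def2-TZVP//B3LYP-D3(BJ)/def2-SVP in the gas phase.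

What about the method itself? Hold the structures and vary only the level: with the saddle point and the minima on both sides kept as optimised at B3LYP-D3(BJ)/def2-SVP, the barrier in electronic energy above the reactant at its lowest located minimum in the gas phase comes to 26.9 kcal/mol at B3LYP-D3(BJ)/def2-SVP, 32.0 kcal/mol at B3LYP/6-31G(d), 31.2 kcal/mol at M06-2X/6-311+G(d,p), 24.7 kcal/mol at PBE0-D3(BJ)/def2-SVP and 32.7 kcal/mol at ωB97M-V/def2-TZVP. How does each one sit against the level of the geometry? Set against B3LYP-D3(BJ)/def2-SVP, B3LYP/6-31G(d)//B3LYP-D3(BJ)/def2-SVP raises the barrier, counted from the reactant at its lowest located minimum, by 5.1 kcal/mol; both barriers are in electronic energy in the gas phase. Next, set against B3LYP-D3(BJ)/def2-SVP, M06-2X/6-311+G(d,p)//B3LYP-D3(BJ)/def2-SVP raises the barrier, counted from the reactant at its lowest located minimum, by 4.3 kcal/mol; both barriers are in electronic energy in the gas phase. Then, set against B3LYP-D3(BJ)/def2-SVP, PBE0-D3(BJ)/def2-SVP//B3LYP-D3(BJ)/def2-SVP lowers the barrier, counted from the reactant at its lowest located minimum, by 2.2 kcal/mol; both barriers are in electronic energy in the gas phase.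

And a continuum around the molecule? Going from the gas phase to a conductor-like polarizable continuum model of acetonitrile at B3LYP-D3(BJ)/def2-SVP, in electronic energy, moves the barrier, counted from the reactant at its lowest located minimum, by 0.2 kcal/mol: the two values count as about the same. With the other model of that solvent, going from the gas phase to the SMD (solvation model based on density) continuum model of acetonitrile at B3LYP-D3(BJ)/def2-SVP, in electronic energy, moves the barrier, counted from the reactant at its lowest located minimum, by 0.0 kcal/mol: the two values count as about the same. For a second solvent, going from the gas phase to a conductor-like polarizable continuum model of toluene at B3LYP-D3(BJ)/def2-SVP, in electronic energy, moves the barrier, counted from the reactant at its lowest located minimum, by 0.1 kcal/mol: the two values count as about the same. And for its other model, going from the gas phase to the SMD (solvation model based on density) continuum model of toluene at B3LYP-D3(BJ)/def2-SVP, in electronic energy, moves the barrier, counted from the reactant at its lowest located minimum, by 0.0 kcal/mol: the two values count as about the same.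

Where does the step lead? The path shows a -35.4 kcal/mol reaction energy in electronic energy between the minima at the two ends of the path at B3LYP-D3(BJ)/def2-SVP in the gas phase. The step has a -38.0 kcal/mol reaction energy in electronic energy between the minima at the two ends of the path at ωB97M-V/def2-TZVP//B3LYP-D3(BJ)/def2-SVP in the gas phase.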